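Start with the ring of atoms in which the bonds change, and read it off the reaction as drawn: `C=CC[N+:1](=[CH2:7])[O-:4].CC(=O)O[CH:3]=[CH2:5]>>C=CC[N:1]1[CH2:7][C@@H:3](OC(C)=O)[CH2:5][O:4]1`. As drawn, from left to right, this step is a 1,3-dipolar cycloaddition of a nitrone to an alkene. Which atoms make up that ring? At the saddle point five reacting atoms form it: N1, C7 and O4 from the nitrone, C3 and C5 from the alkene. What does the nitrone bring? N1 stands in the middle with a formal positive charge and bears an allyl group. It is double-bonded to the methylene carbon C7 and single-bonded to O4, which carries a formal negative charge. And the alkene? It is vinyl acetate: C3 carries the acetoxy group and one hydrogen, and C5 is a methylene end. The saddle point has the endo shape, with acetoxy as the reference group. Which bonds change? C7-C3 forms, and O4-C5 forms. C7-N1 drops to a single bond, and C3-C5 drops to a single bond. What do you get? A saturated five-membered ring, in which N1 and O4 carry no formal charge and C3 is a stereocentre bearing the acetoxy group and one hydrogen. The two barriers told here count from the separated molecules; in this class two molecules meet at the saddle point; all at B3LYP-D3(BJ)/def2-SVP in the gas phase, the geometries and harmonic frequencies too. A barrier with zero-point energy is the electronic barrier plus the change in the energy that vibrations retain at absolute zero. With zero-point energy the barrier of this step reads 8.3 kcal/mol, in electronic energy 6.6 kcal/mol: they differ by the correction, +1.7 kcal/mol. 319 steps of the class are counted: their median correction is +1.6 kcal/mol, and four of five run from +1.2 kcal/mol to +1.9 kcal/mol; this step's correction lies inside that range. On a further step of the class add 1.6 kcal/mol to the electronic barrier and keep a margin of 0.4 kcal/mol: that held in at least four of five counted steps. For this step the sum is 8.2 kcal/mol, the computed barrier 8.3 kcal/mol: a gap of 0.1 kcal/mol, inside the margin.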